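Notes to self on this step, `C[CH:3]=[N+:6]=[N-:2].CC(=O)[C:8]1=[CH:7]C(=O)C=CC1=O>>CC(=O)[C@:8]12C(=O)C=CC(=O)[C@H:7]1[N:2]=[N:6][C@@H:3]2C`. Start with what sits where. In `C[CH:3]=[N+:6]=[N-:2]` the carbon end C3 carries a methyl group and a hydrogen, N6 is the middle atom and N2 the free nitrogen end. In `CC(=O)[C:8]1=[CH:7]C(=O)C=CC1=O` the ring double bond runs between C8 and C7. C8 bears the acetyl group and is joined to a ring carbonyl carbon. C7 bears a hydrogen and is joined to the other ring carbonyl carbon. Two new bonds appear, C3-C8 forms and N2-C7 forms, and C8-C7 and C3-N6 each drop to a single bond. The reacting atoms make a ring of five at the transition state, with a carbonyl group s-cis to the reacting double bond beside it, and the product is `CC(=O)[C@]12C(=O)C=CC(=O)[C@H]1N=N[C@@H]2C`.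

The forecaster reasoned that the acetyl group and the two ring carbonyls leave the double bond very short of electrons. It thought of the diazo partner as a nucleophile with C3 as its more reactive end. From that pairing it expected a low barrier. The forecaster argued that swapping two pi bonds for two sigma bonds in a new ring should release a lot of energy, and that lost conjugation in the quinone should take a bit back.

Now the energies, and the convention for them: the level is ωB97M-V/def2-TZVP//B3LYP-D3(BJ)/def2-SVP in the gas phase and the energies are given in electronic energy, unless something else is named; a barrier is counted from the separated molecules. For the saddle point the calculation finds a barrier in electronic energy above the separated molecules at ωB97M-V/def2-TZVP//B3LYP-D3(BJ)/def2-SVP in the gas phase that comes to 2.4 kcal/mol. On the height of the climb: the blind forecast of 10.0 kcal/mol for the barrier in electronic energy above the separated molecules at ωB97M-V/def2-TZVP//B3LYP-D3(BJ)/def2-SVP in the gas phase came out 7.6 kcal/mol too high. The product side comes with a reaction energy of -35.7 kcal/mol in electronic energy between the separate, relaxed molecules of the two sides at ωB97M-V/def2-TZVP//B3LYP-D3(BJ)/def2-SVP in the gas phase. The blind forecast of -32.0 kcal/mol for the reaction energy in electronic energy between the separate, relaxed molecules of the two sides at ωB97M-V/def2-TZVP//B3LYP-D3(BJ)/def2-SVP in the gas phase came out 3.7 kcal/mol too high.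

Next question: from where is the count started? The two partners can form a complex before reacting, and starting there gives a barrier in electronic energy above the complex of the two partners at ωB97M-V/def2-TZVP//B3LYP-D3(BJ)/def2-SVP in the gas phase that comes to 10.1 kcal/mol. At the geometry's own level, counted from the complex of the two partners the barrier in electronic energy at B3LYP-D3(BJ)/def2-SVP in the gas phase is 10.9 kcal/mol higher than counted from the separated molecules. One caution: in a basis of this size each partner borrows the other's basis functions once the two are close, which lowers the complex and the transition state by a few kcal/mol against the separated molecules (basis-set superposition).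

Last, the same geometries with other functionals and basis sets: keeping the structures of the saddle point and of the minima on both sides as B3LYP-D3(BJ)/def2-SVP gave them, the barrier in electronic energy above the separated molecules in the gas phase is -0.4 kcal/mol at B3LYP-D3(BJ)/def2-SVP, 2.1 kcal/mol at B3LYP-D3(BJ)/def2-TZVP, -0.1 kcal/mol at PBE0-D3(BJ)/def2-TZVP, 2.4 kcal/mol at ωB97X-D/def2-SVP and 2.4 kcal/mol at ωB97M-V/def2-TZVP.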